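`CN[CH2:6][C:7]#[N:8]`

Student: If a paper quotes a barrier for this cyano-to-isocyano rearrangement, how much does the number depend on the level that was chosen?

Tutor: Start with the bonds. C6-C7 breaks and C6-N8 forms, and that is the whole list. Written with its labels, the reaction is `CN[CH2:6][C:7]#[N:8]>>CN[CH2:6][N+:8]#[C-:7]`. In the reactant `CN[CH2:6][C:7]#[N:8]` the methylene carbon C6 carries the methylamino group on one side and the cyano carbon C7 on the other, and C7 is triply bonded to N8. In the product `[C-:7]#[N+:8][CH2:6]NC` the same methylene carbon is attached to N8, which now bears a formal positive charge, while C7 sits at the end of the chain with a formal negative charge. The triple bond is drawn in both structures, and the methylamino group is drawn the same on both sides. So the two-atom unit made of C7 and N8 has to hand C6 over from one of its ends to the other. At the saddle point the reacting atoms C6, C7 and N8 form a ring of three atoms.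

The saddle point and the minima on both sides of it were optimised at B3LYP-D3(BJ)/def2-SVP in the gas phase. Every other level is a single point on those geometries. Two things are open. How high is the climb for this hand-over? And by how much does the answer move when the level is exchanged?

For any of this we need a convention: energies are given in electronic energy at B3LYP-D3(BJ)/def2-SVP in the gas phase, unless something else is named, and a barrier is counted from the minimum at the reactant end of the path.

Take the shifts one at a time, beginning with the level whose name stands closest to that of the geometry's own. The calculation gives the following for it: set against B3LYP-D3(BJ)/def2-SVP, B3LYP/def2-SVP//B3LYP-D3(BJ)/def2-SVP moves the barrier, counted from the minimum at the reactant end of the path, by 0.8 kcal/mol, which counts as about the same, both in electronic energy in the gas phase. Next comes a level with another name in both of its parts, and here set against B3LYP-D3(BJ)/def2-SVP, M06-2X/def2-TZVP//B3LYP-D3(BJ)/def2-SVP moves the barrier, counted from the minimum at the reactant end of the path, by 0.7 kcal/mol, which counts as about the same, both in electronic energy in the gas phase. For the third level the calculation finds that set against B3LYP-D3(BJ)/def2-SVP, ωB97M-V/def2-TZVP//B3LYP-D3(BJ)/def2-SVP lowers the barrier, counted from the minimum at the reactant end of the path, by 2.1 kcal/mol, both in electronic energy in the gas phase.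

Now the barriers themselves, in the same order of levels. According to the calculation, with the saddle point and the minima on both sides kept as optimised at B3LYP-D3(BJ)/def2-SVP, the barrier in electronic energy above the minimum at the reactant end of the path in the gas phase comes to 47.6 kcal/mol at B3LYP-D3(BJ)/def2-SVP, 48.3 kcal/mol at B3LYP/def2-SVP, 46.9 kcal/mol at M06-2X/def2-TZVP and 45.5 kcal/mol at ωB97M-V/def2-TZVP.

The reaction energy is a separate question: where does the product minimum lie relative to the reactant minimum? At the geometry's own level the calculation gives a 16.8 kcal/mol reaction energy in electronic energy between the minima at the two ends of the path at B3LYP-D3(BJ)/def2-SVP in the gas phase. The next level in our order yields a 17.0 kcal/mol reaction energy in electronic energy between the minima at the two ends of the path at B3LYP/def2-SVP//B3LYP-D3(BJ)/def2-SVP in the gas phase. Then the calculation gives a 16.8 kcal/mol reaction energy in electronic energy between the minima at the two ends of the path at M06-2X/def2-TZVP//B3LYP-D3(BJ)/def2-SVP in the gas phase. The remaining level gives a 17.1 kcal/mol reaction energy in electronic energy between the minima at the two ends of the path at ωB97M-V/def2-TZVP//B3LYP-D3(BJ)/def2-SVP in the gas phase.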